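The nitrone `C1CC1[N+:9](=[CH2:4])[O-:1]` has a bare methylene end: its carbon C4 carries two hydrogens. Its nitrogen N9 carries a cyclopropyl group and stands between C4 and the oxygen O1, with the formal positive charge on N9 and the formal negative charge on O1. The alkyne `C[C:6]#[C:2]c1ccccc1F` is internal: its triple bond joins C6, which carries a methyl group, to C2, which carries a phenyl ring with a fluorine ortho to the point of attachment. The cyclopropyl ring and the fluorophenyl ring take no part in the bond changes as drawn; they stay on N9 and C2.

The two ends of the nitrone can meet the two ends of the alkyne in two ways, and each way closes a five-membered ring of O1, N9, C4, C2 and C6. In each, C4-N9 drops to a single bond and C2-C6 drops from a triple to a double bond. Path 1, `C1CC1[N+:9](=[CH2:4])[O-:1].C[C:6]#[C:2]c1ccccc1F>>C[C:6]1=[C:2](c2ccccc2F)[O:1][N:9](C2CC2)[CH2:4]1`, joins the nitrone carbon to the methyl-bearing carbon and the oxygen to the aryl-bearing carbon: C4-C6 forms and O1-C2 forms, giving `CC1=C(c2ccccc2F)ON(C2CC2)C1`. Path 2, `C1CC1[N+:9](=[CH2:4])[O-:1].C[C:6]#[C:2]c1ccccc1F>>C[C:6]1=[C:2](c2ccccc2F)[CH2:4][N:9](C2CC2)[O:1]1`, turns the alkyne round: C4-C2 forms and O1-C6 forms, giving `CC1=C(c2ccccc2F)CN(C2CC2)O1`.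

From these structures the forecaster reasoned that the two new bonds would not form in step. It reasoned that the carbon-carbon bond would lead and the carbon-oxygen bond would lag. On path 1 the lagging centre would be the aryl carbon C2, and the fluorophenyl ring should delocalize the character developing there. On path 2 the lagging centre would be the methyl carbon C6, and its alkyl group should offer only weak stabilization. The forecaster expected that path 1 would have the lower barrier, and it guessed a definite gap between the two.

Here the level is ωB97M-V/def2-TZVP//B3LYP-D3(BJ)/def2-SVP in the gas phase, energies are told in electronic energy and a barrier is measured from the separated molecules, save where something else is named. The blind forecast that path 1 would have the lower barrier does not hold: the barrier in electronic energy above the separated molecules at ωB97M-V/def2-TZVP//B3LYP-D3(BJ)/def2-SVP in the gas phase on path 1, 15.1 kcal/mol, is higher than that on path 2, 12.8 kcal/mol. On the size of the separation, the blind forecast of 1.5 kcal/mol for the gap by which path 1 would lie below the other, both barriers taken in electronic energy above the separated molecules at ωB97M-V/def2-TZVP//B3LYP-D3(BJ)/def2-SVP in the gas phase, came out 3.8 kcal/mol too large.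

Each path can now be followed to its transition state, one forming bond at a time. For the progress of these bonds, bond orders are Wiberg bond orders in the IAO basis, at B3LYP-D3(BJ)/def2-SVP. On path 1 the reacting atoms form a ring of five atoms at the transition state. There C4-C6 stands at 41% of its change in bond order at the transition state of path 1, and O1-C2 stands at 23% of its change in bond order. At the transition state of path 1, C4-C6 is further along than O1-C2. The two forming bonds have made 32% of their change in bond order on average at the transition state of path 1.

On path 2 the reacting atoms also form a ring of five atoms. Here C4-C2 stands at 35% of its change in bond order at the transition state of path 2, and O1-C6 stands at 31% of its change in bond order. At the transition state of path 2, C4-C2 and O1-C6 are about equally far along. The two forming bonds have made 33% of their change in bond order on average at the transition state of path 2.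

With both saddle points in view, the two barriers can be set side by side: the barrier in electronic energy above the separated molecules at ωB97M-V/def2-TZVP//B3LYP-D3(BJ)/def2-SVP in the gas phase of path 1 lies 2.3 kcal/mol above that of path 2. Path 2 is favoured over path 1, of the paths computed.

What sets the two transition states apart? On the question of how far each path has come, the mean share of their change in bond order that the two forming bonds have made at the transition state of path 2, 33%, and that at the transition state of path 1, 32%, are about the same, and the transition state is early in both paths. How evenly do the two forming bonds share the change? The synchronicity at the transition state of path 2, 0.94, is larger than that at the transition state of path 1, 0.72. What of the two products? The reaction energy in electronic energy between the separate, relaxed molecules of the two sides at ωB97M-V/def2-TZVP//B3LYP-D3(BJ)/def2-SVP in the gas phase on path 2, -51.8 kcal/mol, is lower than that on path 1, -48.6 kcal/mol. For the same two transition states, the barrier in electronic energy above the separated molecules at B3LYP-D3(BJ)/def2-SVP in the gas phase on path 2, 8.3 kcal/mol, and that on path 1, 8.9 kcal/mol, are about the same.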